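`CS(=O)(=O)[C:9]([CH:5]=[CH2:3])=[CH2:4].O=C/[CH:6]=[CH:1]/Cl`

The ring of six reacting atoms at the saddle point, C1, C6, C4, C9, C5 and C3, is where the bonds change in the reaction `CS(=O)(=O)[C:9]([CH:5]=[CH2:3])=[CH2:4].O=C/[CH:6]=[CH:1]/Cl>>CS(=O)(=O)[C:9]1=[CH:5][CH2:3][C@@H:1](Cl)[C@H:6](C=O)[CH2:4]1`. The step drawn here, read from left to right, is a Diels-Alder reaction.

One molecule, `[CH2:3]=[CH:5][C:9](=[CH2:4])S(C)(=O)=O`, is the diene: along the chain C4, C9, C5, C3, double bonds join C9 to C4 and C5 to C3, a methylsulfonyl group stands on the inner carbon C9, and the ends C3 and C4 are methylene carbons. The other molecule, `O=C/[CH:6]=[CH:1]/Cl`, is the dienophile: C1 and C6 share a double bond, C1 bears a chlorine atom and a hydrogen, C6 bears a formyl group and a hydrogen, and the chlorine and the formyl group lie trans across that bond. The new bonds are C3-C1 and C4-C6. C3-C5, C9-C4 and C1-C6 each drop to a single bond, and C5-C9 rises to a double bond. The transition state is exo, with the formyl group as reference, and s-cis: the formyl oxygen lies on the same side of its bond to C6 as the double bond C1-C6. The product is a cyclohexene, with a new six-membered carbon ring in which C9 keeps the methylsulfonyl group on the new double bond, C1 the chlorine and C6 the formyl group.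

In this class two molecules meet at the saddle point; level, geometries and harmonic frequencies: B3LYP-D3(BJ)/def2-SVP; ideal gases, 298.15 K, 1 atm each; barriers count from the separated molecules. To the electronic barrier are added the changes in zero-point energy and thermal enthalpy and the entropy term, which is minus the temperature times the change in entropy. In electronic energy the barrier is 9.3 kcal/mol, in free energy 24.0 kcal/mol: this step's correction comes to +14.7 kcal/mol. The entropy term alone comes to +13.8 kcal/mol: at the saddle point two molecules move as one unit, and free motion has turned into vibration. The class is counted over 3,917 steps: their median correction is +15.0 kcal/mol, and four in five of them fall between +14.2 kcal/mol and +15.8 kcal/mol; the step told here lies inside that range. On a further step of the class add 15.0 kcal/mol to the electronic barrier and keep a margin of 0.8 kcal/mol: that held in at least four of five counted steps. Applied here the rule yields 24.3 kcal/mol, the calculation 24.0 kcal/mol; that leaves 0.3 kcal/mol, which is inside the margin. On the same geometries the more reliable ωB97M-V/def2-TZVP gives this step an electronic barrier of 16.5 kcal/mol.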